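Bonds to make and break, read off `Brc1cc[n:9][c:5]([N:7]=[N+:1]=[N-:8])c1>>Brc1cc[n:9]2[n:8][n:1][n:7][c:5]2c1`: N9-N8 forms, and the drawing has no bond that breaks. The step drawn here, read from left to right, is an azide-tetrazole ring closure. The reactant is a pyridine ring with an azide group on C5 and a bromine on the ring carbon para to N9. C5 and N9 are neighbours in that ring, and N9 carries no substituent. The azide chain runs from C5 through N7 and N1 out to N8, drawn with two double bonds, a formal plus charge on N1 and a formal minus charge on N8. N8 is the open end of the chain and is bonded to N1 alone. The new bond joins that end to N9, so a five-membered ring of N9, N8, N1, N7 and C5 closes. The product is a bicycle: this ring and the six-membered ring share N9 and C5, and N9 now has three ring bonds. C5-N7 gains double-bond character, and N7-N1 loses some. The product is drawn with no formal charges. The zero of every barrier is the reactant at its lowest located minimum; the structures are the gas-phase ones throughout, and a solvent model is laid on them in single-point calculations; the barriers told here are electronic energies, all at B3LYP-D3(BJ)/def2-SVP. The barrier of this step is 21.1 kcal/mol in the gas phase, 20.4 kcal/mol in a conductor-like polarizable continuum model of toluene, a shift of -0.7 kcal/mol with the change of medium. In the class as counted, 414 steps, this change of medium moves the barrier by -0.6 kcal/mol in the median; -0.9 kcal/mol to -0.2 kcal/mol covers eight of ten steps; this step belongs to those counted and lies within that span. Turning to a further step of this class, the barrier in the gas phase less 0.6 kcal/mol serves as the estimate of the one in the conductor-like model of toluene, plus or minus 0.4 kcal/mol (so far does the span reach from its median); the margin is as wide as the shift scatters in the class and says nothing of a model's accuracy; the margin of this class is larger than half of its median shift (0.4 kcal/mol against 0.6 kcal/mol): in eight of ten counted steps the barrier shifts the same way, by -0.9 kcal/mol at one end and -0.2 kcal/mol at the other. Carried out on this step, the rule gives 21.1 kcal/mol less 0.6 kcal/mol, that is 20.5 kcal/mol; in the conductor-like model of toluene the calculation finds 20.4 kcal/mol, a distance of 0.1 kcal/mol, inside the margin; with nothing taken off the gap would be 0.7 kcal/mol.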